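Consider the groups on the reacting atoms. The step is drawn as `CC[N+:1](=[CH2:2])[O-:3].CCC[C:4](C)=[CH2:6]>>CCC[C@@:4]1(C)[O:3][N:1](CC)[CH2:2][CH2:6]1`. In the reactant `CC[N+:1](=[CH2:2])[O-:3]`, N1 carries an ethyl group and the formal positive charge. N1 is doubly bonded to the methylene carbon C2 and singly bonded to O3, which carries the formal negative charge. In the other reactant, `CCC[C:4](C)=[CH2:6]`, C4 carries a methyl group and a propyl group and is doubly bonded to the methylene end C6. C2 and C6 are thus both methylene carbons, whereas C4 bears two carbon groups and O3 bears none.

As drawn, from left to right, this step is a 1,3-dipolar cycloaddition of a nitrone to an alkene.

Two bonds form: C2-C6 and O3-C4. C2-N1 drops to a single bond, and C6-C4 drops to a single bond. The product, `CCC[C@:4]1(C)[CH2:6][CH2:2][N:1](CC)[O:3]1`, contains a ring of five atoms. In that ring, C4 keeps its methyl and propyl groups and is bonded to O3 and C6, while N1 keeps its ethyl group and is bonded to O3 and C2. The path discussed here runs through the exo transition state, with the methyl group as the reference group.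

Distances and energies cannot be read from a drawing, and for those the discussion turns to the calculation. For what comes next, the setting, unless another is named: electronic energy, B3LYP-D3(BJ)/def2-SVP, the gas phase, with a barrier measured from the complex of the two partners. Likewise, the bond orders are of Wiberg's kind, in the IAO basis.

Take the pairs C2 and C6, and O3 and C4: in the calculation, at 2% of the stretch of the path in which the bonds change, the electronic energy at B3LYP-D3(BJ)/def2-SVP in the gas phase is 6.2 kcal/mol above the complex of the two partners, with C2-C6 at 2.79 Å (bond order 0.05), O3-C4 at 2.60 Å (0.05).

How high is the barrier between the complex and the transition state? The calculation gives a barrier of 14.6 kcal/mol at B3LYP-D3(BJ)/def2-SVP in the gas phase, in electronic energy, above the complex of the two partners. Beside it stands a barrier of 18.2 kcal/mol at ωB97M-V/def2-TZVP//B3LYP-D3(BJ)/def2-SVP in the gas phase, in electronic energy, above the complex of the two partners.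

How far have the forming bonds come at the transition state? Early or late is judged here by the bond orders: on average the two forming bonds have come 36% of their way at the transition state (early under 40%, late over 60%), which makes it early; the place on the way, in per cent of the stretch, is a second measure. Along the path the bonds change in one stage.

Where on the stretch does the transition state lie? The transition state comes at 48% of the stretch of the path in which the bonds change. Its two forming bonds are C2-C6 and O3-C4, and there at 48% of the stretch of the path in which the bonds change, the electronic energy at B3LYP-D3(BJ)/def2-SVP in the gas phase is 14.6 kcal/mol above the complex of the two partners, with C2-C6 at 2.18 Å (bond order 0.39), O3-C4 at 2.19 Å (0.29).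

At 48% of that stretch the path is not yet at its end: the energy there lies 39.1 kcal/mol above the minimum at the product end of the path. The computed balance of the step is a -24.5 kcal/mol reaction energy at B3LYP-D3(BJ)/def2-SVP in the gas phase, in electronic energy, between the minima at the two ends of the path.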